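Take the bonds that have to be made and broken in this step: `[H]/N=[C:6](\N)[N:8](O)[NH:3]/[CH:5]=[CH:7]\N>>[H]/N=[C:6](\N)[C@H:7](N)/[CH:5]=[NH+:3]\[N-:8]O`. C6-C7 forms and N8-C6 breaks. What sits where in the reactant? C6 carries a doubly bound nitrogen and an amino group, and it is bound to N8. N8 bears a hydroxyl group and is bound to N3, which carries one hydrogen and is bound to C5. C5 and C7 share the double bond, and C7 bears a second amino group. What moves, then? Read the two sides against each other and you see C6 with its two nitrogens leave N8 and land on C7. C5-C7 drops to a single bond, and N3-C5 rises to a double bond. N3 and N8 stay neighbours, and the product as drawn has a positive charge on N3 and a negative charge on N8.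

The saddle point of this step and the minima on both sides were optimised at B3LYP-D3(BJ)/def2-SVP. Every other level you meet in this case is a single point on those structures. What is open? How high is the barrier at each level, how far does the number differ from level to level, and how large is the reaction energy at each? What follows is electronic energy at B3LYP-D3(BJ)/def2-SVP in the gas phase wherever nothing else is named, with each barrier counted from the minimum at the reactant end of the path.

Shifts come first, counted from the level of the geometry. Which level do you take to begin with? The one on the same basis set: going from B3LYP-D3(BJ)/def2-SVP to B3LYP/def2-SVP//B3LYP-D3(BJ)/def2-SVP, in electronic energy in the gas phase, raises the barrier, counted from the minimum at the reactant end of the path, by 2.4 kcal/mol. Two levels on the second basis set remain. For the first of them, going from B3LYP-D3(BJ)/def2-SVP to M06-2X/def2-TZVP//B3LYP-D3(BJ)/def2-SVP, in electronic energy in the gas phase, raises the barrier, counted from the minimum at the reactant end of the path, by 4.0 kcal/mol. For the last, going from B3LYP-D3(BJ)/def2-SVP to ωB97M-V/def2-TZVP//B3LYP-D3(BJ)/def2-SVP, in electronic energy in the gas phase, raises the barrier, counted from the minimum at the reactant end of the path, by 3.3 kcal/mol.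

And the barriers themselves, in the same order? The level of the geometry stands as your reference, with a 63.2 kcal/mol barrier in electronic energy above the minimum at the reactant end of the path at B3LYP-D3(BJ)/def2-SVP in the gas phase. The single point on the same basis set comes to a 65.6 kcal/mol barrier in electronic energy above the minimum at the reactant end of the path at B3LYP/def2-SVP//B3LYP-D3(BJ)/def2-SVP in the gas phase. The first of the two on the second basis set gives a 67.3 kcal/mol barrier in electronic energy above the minimum at the reactant end of the path at M06-2X/def2-TZVP//B3LYP-D3(BJ)/def2-SVP in the gas phase. The last of them has a 66.6 kcal/mol barrier in electronic energy above the minimum at the reactant end of the path at ωB97M-V/def2-TZVP//B3LYP-D3(BJ)/def2-SVP in the gas phase.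

Now the reaction energies, level by level in that same order. For the level of the geometry you read a reaction energy of 17.7 kcal/mol in electronic energy between the minima at the two ends of the path at B3LYP-D3(BJ)/def2-SVP in the gas phase. Next comes a reaction energy of 18.5 kcal/mol in electronic energy between the minima at the two ends of the path at B3LYP/def2-SVP//B3LYP-D3(BJ)/def2-SVP in the gas phase. Then stands a reaction energy of 19.6 kcal/mol in electronic energy between the minima at the two ends of the path at M06-2X/def2-TZVP//B3LYP-D3(BJ)/def2-SVP in the gas phase. The last of the four is a reaction energy of 19.7 kcal/mol in electronic energy between the minima at the two ends of the path at ωB97M-V/def2-TZVP//B3LYP-D3(BJ)/def2-SVP in the gas phase.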